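On seeing `CO[C:6](C)([OH:2])[CH2:3][C:4](C)=O` and its two products, `C[C:4](=O)[OH:2]` and `CO[C:6](C)=[CH2:3]`, the forecaster thought of a four-centre rearrangement. The forecaster reasoned that the atoms O2, C6, C3 and C4 would have to close into a small cyclic arrangement with poor orbital overlap. For that reason it expected a costly step. Some relief was expected from the substituents. The forecaster argued that the methoxy group on C6 should stabilise the positive character that would build at this carbon as O2 departs. The ketone carbon C4 was thought to accept the incoming oxygen readily. The forecaster assumed that the hydroxyl hydrogen would remain on O2, so that no proton transfer would help. It reasoned further that charge separation without a surrounding medium should keep the cost up despite the helpful groups. On the geometry, the forecaster pictured both breaking bonds as stretched but not ruptured. It judged C3-C4 to be the more covalent of the two and, mistakenly, the stronger (by usual bond dissociation energies it is the weaker), and it expected the greater stretch there. The bond C6-O2 was thought to be polarised and weakened by the methoxy group, and its stretch was expected to be the smaller one. With making and breaking supposed to stand at about the middle, the forecaster concluded that the transition state would be central.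

What the drawn structures themselves require is brief. C4-O2 forms, while C3-C4 breaks and C6-O2 breaks. C6-C3 rises to a double bond in the enol ether product. The reacting atoms form a ring of four atoms at the transition state.

The energies are electronic energies at B3LYP-D3/TZVP in the gas phase, each side as the set optimised it, each molecule on its own: the energies and the saddle point come from the RGD1 data set, which assigned the saddle point to this reaction with a trained classifier and reports no path followed from it at a DFT level. Ours are the bond orders (Wiberg, IAO basis) and the IAO charges, at B3LYP-D3(BJ)/def2-SVP on the set's geometries.

The geometry of the saddle point comes before the energies. For the carbon-carbon bond, the optimised structure has C3-C4 at 1.65 Å at the transition state. On this distance, the forecast of 2.15 Å for C3-C4 came out 0.50 Å too long. The carbon-oxygen bond of the hemiketal carbon appears as C6-O2 at 2.16 Å. The forecast of 1.90 Å for C6-O2 came out 0.26 Å too short. The new bond is found as C4-O2 at 1.69 Å.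

The bond orders describe the same picture in another currency: the bond order of C3-C4 at the transition state, 0.76, is larger than that of C6-O2, 0.22. Alongside these stand C4-O2 with a bond order of 0.58 at the transition state and C6-C3 with a bond order of 1.10. Expressed as shares of each bond's change, C6-O2 has made 77% of its change in bond order, and C4-O2 has made 53% of its change in bond order. For the remaining bond, C3-C4 has made 21% of its change in bond order. The spread among the three is condensed into a synchronicity of 0.71 at the transition state. The mean is given separately: on average the three forming and breaking bonds stand at 50% of their change in bond order at the transition state. As to the position of the saddle point, the blind forecast that the transition state would be central holds: this is a central transition state.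

The energies remain. The fragmentation has a reaction energy of 18.2 kcal/mol. The way back meets a 32.1 kcal/mol reverse barrier above the separate products. In the forward direction the calculation finds a barrier above the reactant that comes to 50.3 kcal/mol. Concerning that height, the blind forecast of 52.0 kcal/mol for the barrier came out 1.7 kcal/mol too high, which counts as a hit.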